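`Fc1c(F)c(F)c([C@H:1]2[CH2:4][CH:3]=[N:8]2)c(F)c1F`

Same ring first. Both paths start from a four-membered ring of C1, C4, C3 and N8, with a double bond between C3 and N8. C1 carries one hydrogen and the pentafluorophenyl group. C4 is a methylene. The aryl ring has five fluorines, and none of its bonds changes. The two drawings carry opposite handedness at C1. The starting rings are mirror images, and either enantiomer can take either path.

I will have to speak of how far bonds have changed, and the bond orders are of Wiberg's kind, in the IAO basis, at B3LYP-D3(BJ)/def2-SVP.

Now the bonds, the same list on both paths. C4-C1 breaks. C4-C3 rises to a double bond. N8-C1 rises to a double bond. C3-N8 drops to a single bond. One bond breaks, none forms outright, and the other three change order. The ring opens. What remains is an open chain of C1, N8, C3 and C4, with the aryl ring on C1 and a vinyl end on N8. I commit to that reading and move on.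

So the list of bonds cannot tell the paths apart. The name does. The double bond between N8 and C1 can take two geometries. One path goes to the E-imine: `Fc1c(F)c(F)c([C@H:1]2[CH2:4][CH:3]=[N:8]2)c(F)c1F>>Fc1c(F)c(F)c(/[CH:1]=[N:8]/[CH:3]=[CH2:4])c(F)c1F`. The other goes to the Z-imine: `Fc1c(F)c(F)c([C@@H:1]2[CH2:4][CH:3]=[N:8]2)c(F)c1F>>Fc1c(F)c(F)c(/[CH:1]=[N:8]\[CH:3]=[CH2:4])c(F)c1F`.

What do I need to know? How long is C4-C1 at each saddle point? How far along is each saddle point? How high is each barrier from the common zero?

I follow the E-imine path to its saddle point. The optimised structure there has C4-C1 measuring 2.11 Å at the E-imine transition state. Now the Z-imine path, to its own saddle point. Its optimised structure has C4-C1 measuring 2.15 Å at the Z-imine transition state. And the position of these two points along their paths? The transition state is central in both paths.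

Time for energies. The level is ωB97M-V/def2-TZVP//B3LYP-D3(BJ)/def2-SVP in the gas phase and the energies are given in electronic energy, unless something else is named; a barrier is counted from the reactant at its lowest located minimum. The two barriers come next. Going from the E-imine path to the Z-imine path raises the barrier in electronic energy above the reactant at its lowest located minimum at ωB97M-V/def2-TZVP//B3LYP-D3(BJ)/def2-SVP in the gas phase by 7.7 kcal/mol, from 32.5 kcal/mol to 40.2 kcal/mol. With those two barriers in place, the E-imine path is favoured over the Z-imine path, of the paths computed.

What sets the two saddle points apart? I put the breaking ring bond side by side. C4-C1 at the E-imine transition state, 2.11 Å, is shorter than that bond at the Z-imine transition state, 2.15 Å.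

Then the ends of the paths. Each open chain stands against its ring. In the calculation, the reaction energy in electronic energy between the separate, relaxed molecules of the two sides at ωB97M-V/def2-TZVP//B3LYP-D3(BJ)/def2-SVP in the gas phase on the Z-imine path, -2.1 kcal/mol, is higher than that on the E-imine path, -5.5 kcal/mol.

One check remains. How far does the gap hang on the method? I want the barriers from the method that gave the geometries. There, the barrier in electronic energy above the reactant at its lowest located minimum at B3LYP-D3(BJ)/def2-SVP in the gas phase on the Z-imine path, 35.6 kcal/mol, is higher than that on the E-imine path, 28.5 kcal/mol.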